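Question: in the reaction `O=c1o[cH:2][cH:4][cH:8][c:9]1C(F)(F)F.[CH:1]#[CH:5]>>O=C1O[C@H:2]2[CH:4]=[CH:8][C@:9]1(C(F)(F)F)[CH:1]=[CH:5]2`, which bonds change, how high is the barrier, and where along the path does the transition state lie?

C9 carries the trifluoromethyl group and is joined to the carbonyl carbon. C2 carries one hydrogen and is joined to the ring oxygen. The ring has six atoms: the carbonyl carbon, the ring oxygen, C2, C4, C8 and C9. C1 and C5 are the two alkyne carbons, each with one hydrogen. As drawn, from left to right, this step is a Diels-Alder reaction of a 2-pyrone with an alkyne.

C9-C1 forms and C2-C5 forms, so two new bonds link the alkyne to the ring at C9 and at C2. In the drawn structures C8-C4 rises to a double bond, while C9-C8 and C4-C2 each drop to a single bond. C1-C5 goes from a triple bond to a double bond.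

From the structures one would expect the two new bonds to differ. The forecaster reasoned that C9 would be the harder end, because it would become a quaternary centre and would lose electron density to the trifluoromethyl group and the carbonyl carbon. The forecaster judged that C2 beside the ring oxygen would be the better partner for the alkyne. The forecaster concluded that C2-C5 would change before C9-C1, and that the path would run in one continuous stage. The alkyne should be a poor partner, and the ring should have to give up stabilisation, so the forecaster thought that the barrier would be raised on both counts. The forecaster assumed that the transition state would be central.

For the energies that come next, the level is B3LYP-D3(BJ)/def2-SVP in the gas phase and the energies are given in electronic energy, unless something else is named; a barrier is counted from the complex of the two partners. For the bonds, bond orders are Wiberg bond orders in the IAO basis and charges are IAO charges.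

Where does the transition state lie? The transition state comes at 40% of the stretch of the path in which the bonds change. Look at the atoms C9, C1, C2 and C5 along the path: at 40% of the stretch of the path in which the bonds change the electronic energy at B3LYP-D3(BJ)/def2-SVP in the gas phase is 23.2 kcal/mol above the complex of the two partners, with C9-C1 at 2.30 Å (bond order 0.30), C2-C5 at 2.14 Å (0.38). On the place of the saddle point, the blind forecast that the transition state would be central does not hold: judged by how far the bond changes have come at the transition state, 34% on average (under 40% early, over 60% late), the transition state is early; the per cent of the stretch says where it lies on the way, which is another measure.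

How high is the climb? The calculation gives a 25.9 kcal/mol barrier in electronic energy above the complex of the two partners at ωB97M-V/def2-TZVP//B3LYP-D3(BJ)/def2-SVP in the gas phase. The path itself has a 23.2 kcal/mol barrier in electronic energy above the complex of the two partners at B3LYP-D3(BJ)/def2-SVP in the gas phase. The blind forecast of 27.0 kcal/mol for the barrier in electronic energy above the complex of the two partners at B3LYP-D3(BJ)/def2-SVP in the gas phase lies 3.8 kcal/mol over the calculated value.

How far along the stretch is each of C9-C1 and C2-C5 half changed? C2-C5 is half changed at 48% of the stretch of the path in which the bonds change, and C9-C1 is half changed at 54% of that stretch. The blind forecast that C2-C5 would change before C9-C1 along the path has the numbers leaning in its favour: they put C2-C5 ahead, though not by enough on every measure for a firm call. As to the shape of the path, the forecast that the path would run in one stage holds: the path runs in one stage.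

Then look again at C9-C1 and C2-C5: at 77% of the stretch of the path in which the bonds change the electronic energy at B3LYP-D3(BJ)/def2-SVP in the gas phase is 1.7 kcal/mol below the complex of the two partners, with C9-C1 at 1.96 Å (bond order 0.74), C2-C5 at 1.72 Å (0.86).

The point at 77% of that stretch is not the path's end: its energy stands 31.8 kcal/mol above the minimum at the product end of the path. The calculation gives a -33.5 kcal/mol reaction energy in electronic energy between the minima at the two ends of the path at B3LYP-D3(BJ)/def2-SVP in the gas phase.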